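In the carbodiimide `C[N:8]=[C:5]=NCOC`, C5 stands between two nitrogens and is double bonded to both; N8 carries a methyl group, and the other nitrogen carries a methoxymethyl group. The partner is formic acid, `[O:4]=[CH:9][OH:2]`: C9 bears one hydrogen, the carbonyl oxygen O4 and the hydroxyl oxygen O2, and O2 holds H2. With labels, the step is `COCN=[C:5]=[N:8]C.[O:4]=[CH:9][OH:2]>>COC/N=[C:5](/[NH:8]C)[O:4][CH:9]=[O:2]`. The step drawn here, read from left to right, is an addition of a carboxylic acid to a carbodiimide over a ring of six, giving the O-acylisourea. The product `C[NH:8]/[C:5](=N/COC)[O:4][CH:9]=[O:2]` is a single molecule that holds every atom of both partners. Its C5 carries O4, N8 and, by a double bond, the nitrogen with the methoxymethyl group. N8 bears the methyl group and the former H2, and C9 bears its hydrogen, O4 as the link to C5, and O2 as a terminal carbonyl oxygen. Two bonds are new on the product side: C5-O4 joins the oxygen that was the carbonyl oxygen of the acid to the central carbon, and N8-H2 ties the hydrogen to the nitrogen with the methyl group. One bond is gone, O2-H2: H2 passes from O2 to N8. In the drawing, N8-C5 drops to a single bond and O4-C9 drops to a single bond, and C9-O2 rises to a double bond. Both levels are run on one set of geometries, from B3LYP-D3(BJ)/def2-SVP; a reaction energy is the difference between the separate, relaxed molecules of the two sides; electronic energies in the gas phase are used throughout. This step's reaction energy is -16.1 kcal/mol at B3LYP/def2-SVP and -20.0 kcal/mol at B3LYP-D3(BJ)/def2-SVP; the shift is -3.9 kcal/mol. Over 71 counted steps of this class, the shift has its median at -5.4 kcal/mol; -6.2 kcal/mol to -4.8 kcal/mol holds eight of ten; not among those counted, this step lies over that span. On a further step of the class, take 5.4 kcal/mol off the value at B3LYP/def2-SVP, and the result estimates that step's reaction energy at B3LYP-D3(BJ)/def2-SVP, give or take 0.8 kcal/mol, that span's farthest reach from its median; what the margin covers is the shift's spread among the counted steps, not the error of either level. Applied to this step, the rule turns -16.1 kcal/mol into -21.5 kcal/mol (less 5.4 kcal/mol); the value computed at B3LYP-D3(BJ)/def2-SVP is -20.0 kcal/mol; the two values lie 1.5 kcal/mol apart, outside the margin; if the 5.4 kcal/mol is left out, the gap comes to 3.9 kcal/mol.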